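An acetyl group sits on the carbon of the nitrile oxide, and a methyl group and an oxazole ring sit on the carbonyl carbon of its partner in `CC(=O)[C:5]#[N+:6][O-:2].C[C:8](c1ncco1)=[O:1]>>CC(=O)[C:5]1=[N:6][O:2][C@@:8](C)(c2ncco2)[O:1]1`. The step drawn here, read from left to right, is a 1,3-dipolar cycloaddition of a nitrile oxide to a carbonyl group. In `CC(=O)[C:5]#[N+:6][O-:2]`, C5 is triple-bonded to N6, which carries the formal positive charge, and N6 is bonded to O2, which carries the formal negative charge. The one other substituent on C5 is the acetyl group, joined through its carbonyl carbon; that carbonyl group stays as drawn on both sides of the reaction. In `C[C:8](=[O:1])c1ncco1`, a methyl ketone, C8 is double-bonded to O1 and bears the methyl group and the oxazole ring. The ring is joined to C8 through its carbon between the ring nitrogen and the ring oxygen, and none of its bonds changes in this step. Two bonds form, each joining an end of the nitrile oxide to an end of the carbonyl group: C5-O1 links the nitrile oxide carbon to the ketone oxygen, and O2-C8 links the nitrile oxide oxygen to the ketone carbon. C5-N6 drops to a double bond, and O1-C8 drops to a single bond. The product, `CC(=O)[C:5]1=[N:6][O:2][C@@:8](C)(c2ncco2)[O:1]1`, holds a new five-membered ring of two carbons, two oxygens and one nitrogen, with no formal charges. In it, C5 bears the acetyl group and O1, and C8 is a stereocentre bearing O1, O2, the methyl group and the oxazole ring. The geometries come from B3LYP-D3(BJ)/def2-SVP; the barriers, electronic energies in the gas phase, count from the separated molecules. +3.9 kcal/mol: by so much this step's barrier moves from B3LYP-D3(BJ)/def2-SVP, 7.8 kcal/mol, to ωB97M-V/def2-TZVP, 11.7 kcal/mol. The 42 steps of its class computed alike show +2.0 kcal/mol in the median for that change, eight of ten between +1.5 kcal/mol and +2.7 kcal/mol: this step lies over the upper end of that span. In eight of ten or more of these steps the class's median, added to the barrier at B3LYP-D3(BJ)/def2-SVP, gave the barrier at ωB97M-V/def2-TZVP to within 0.7 kcal/mol: on a next step of the class computed alike allow for that much. This step's own sum, 9.8 kcal/mol, misses its barrier at ωB97M-V/def2-TZVP by 1.9 kcal/mol: more than the allowance; without the median added the miss is 3.9 kcal/mol; this step is one of the 42 steps counted.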